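Which bonds have to be made and broken in `C[C:8]1(C)[C:6](=O)[O:2][C@@H:9]1C=O>>C[C:8](C)=[CH:9]C=O.O=[C:6]=[O:2]`, and what becomes of C8-C6 and C9-O2?

The step drawn here, read from left to right, is a loss of carbon dioxide from a beta-lactone ([2+2] cycloreversion to an alkene).

C8-C6 breaks and C9-O2 breaks. No bond forms between atoms that were apart on the left side. C8-C9 rises to a double bond, and O2-C6 rises to a double bond. The left side is one molecule: a four-membered ring of three carbons and one oxygen. Its ring atoms are C8, C6, O2 and C9. The right side holds two molecules: `O=[C:6]=[O:2]`, carbon dioxide, made of C6, O2 and the carbonyl oxygen on C6, and `C[C:8](C)=[CH:9]C=O`, an unsaturated aldehyde built on C8 and C9. Two methyl groups sit on C8, and a hydrogen and a formyl group sit on C9. C9 is a stereocentre in the lactone; on the product side, as a carbon of the double bond, it is none.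

The geometries, the harmonic frequencies and the energies all come from one level, B3LYP-D3(BJ)/def2-SVP in the gas phase; both reaction energies are differences between the separate, relaxed molecules of the two sides, product side less reactant side; throughout this class one molecule becomes two; 298.15 K, every species an ideal gas at 1 atm. A correction of -13.5 kcal/mol leads from this step's reaction energy of -17.2 kcal/mol in electronic energy to -30.7 kcal/mol in free energy. One molecule ends as two, so vibration has turned into free motion: the entropy term alone comes to -12.0 kcal/mol; the remaining -1.5 kcal/mol of the correction comes from zero-point energy and thermal enthalpy. Whatever the class, over 8,144 computed steps in which one molecule becomes two, the largest with 24 non-hydrogen atoms, the correction has a median of -15.1 kcal/mol, and four in five lie between -17.1 kcal/mol and -13.3 kcal/mol; for a step whose class is not counted, that gives: electronic reaction energy less 15.1 kcal/mol, margin 2.0 kcal/mol. The margin is too narrow for some kinds of splitting, though, which take off about 18 kcal/mol. In this one class 172 steps are counted: median correction -13.4 kcal/mol, four fifths of them between -14.3 kcal/mol and -13.1 kcal/mol; this step lies inside that range. The class's rule gives a further step's reaction energy in free energy as its electronic reaction energy less 13.4 kcal/mol, give or take 0.9 kcal/mol, that range's farthest reach from its median; the two margins come from how far the corrections scatter; the error of the level itself is in neither. On this step, by the count of molecules alone, -17.2 kcal/mol less 15.1 kcal/mol gives -32.3 kcal/mol, 1.6 kcal/mol from the computed -30.7 kcal/mol: inside the count's margin of 2.0 kcal/mol. The class's rule yields -17.2 kcal/mol less 13.4 kcal/mol, that is -30.6 kcal/mol, and leaves 0.1 kcal/mol to the computed -30.7 kcal/mol: inside the class's margin of 0.9 kcal/mol; on this step the class's rule is the closer of the two.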